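`N[CH:9]1[O:2][C:1](=O)N[CH2:3]1`

Bonds to make and break, by label: C3-C1 has to form, C9-C3 and C1-O2 have to break, in `N[CH:9]1[O:2][C:1](=O)N[CH2:3]1>>N[CH:9]=[O:2].O=[C:1]1N[CH2:3]1`. Sorted by what happens to the bonds, this step stands with steps that start from one molecule, from two public data sets, recomputed alike, in which likewise a carbon-carbon bond forms, a carbon-carbon bond breaks, a carbon-oxygen bond breaks and a carbon-oxygen single bond becomes a double bond. Of a structure only the changing bonds, and which of them have an atom in common, decide on membership; 10 non-hydrogen atoms is the largest member's size. The reactant `N[CH:9]1[CH2:3]N[C:1](=O)[O:2]1` is a cyclic carbamate: a five-membered ring made of C9, O2, C1, the ring nitrogen and C3. C9 is a ring carbon with one hydrogen and an amino group outside the ring, and it is bonded to O2 and C3. O2 is the ring oxygen, bridging C9 and the carbonyl carbon C1. C1 bears the exocyclic carbonyl oxygen and the ring nitrogen. C3 is a methylene carbon bonded to that same nitrogen. C1 and C3 both sit on the ring nitrogen, and in the reactant they share no direct bond. At the saddle point the reacting atoms C1, O2, C9 and C3 form a ring of four atoms. The step splits the reactant into two molecules. One is formamide, `N[CH:9]=[O:2]`, where C9-O2 rises to a double bond. The other is the aziridinone `O=[C:1]1[CH2:3]N1`, where C3-C1 closes a three-membered ring through the nitrogen. Electronic energies in the gas phase, barriers from the minimum at the reactant end of the path; both levels on geometries from B3LYP-D3(BJ)/def2-SVP. At B3LYP-D3(BJ)/def2-SVP this step's barrier is 92.7 kcal/mol, at ωB97M-V/def2-TZVP 94.2 kcal/mol: a move by +1.5 kcal/mol. Over 107 steps of the class, computed alike, that change has a median of +3.0 kcal/mol; its middle eight tenths run from +0.7 kcal/mol to +5.0 kcal/mol: this step lies inside that span. Add the class's median to a barrier at B3LYP-D3(BJ)/def2-SVP: in eight of ten or more of these steps the sum lay within 2.3 kcal/mol of the barrier at ωB97M-V/def2-TZVP; on a next step of the class allow for as much. Taken as it is, this step's barrier at B3LYP-D3(BJ)/def2-SVP misses the one at ωB97M-V/def2-TZVP by 1.5 kcal/mol; the class's median added gives a sum of 95.7 kcal/mol, 1.5 kcal/mol away: within the allowance. This step belongs to the 107 steps counted.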